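Notes to self on one ring closure, run five ways. Two members to keep in view from the start: the trifluoromethyl member, `[CH:1]#[N+:3][NH-:9].FC(F)(F)[C:4]#[N:7]>>FC(F)(F)[c:4]1[nH:9][n:3][cH:1][n:7]1`, and the 3,5-difluorophenyl member, `[CH:1]#[N+:3][NH-:9].Fc1cc(F)cc([C:4]#[N:7])c1>>Fc1cc(F)cc(-[c:4]2[nH:9][n:3][cH:1][n:7]2)c1`. Both begin from the same small partner, `[CH:1]#[N+:3][NH-:9]`. C1 carries a hydrogen and a triple bond to N3, N3 carries the formal positive charge, and N9 carries a hydrogen and the formal negative charge. The other partner is a nitrile: `[N:7]#[C:4]C(F)(F)F` in the one member, `[N:7]#[C:4]c1cc(F)cc(F)c1` in the other. Its cyano group has C4 triple-bonded to N7, and the group that varies hangs on C4.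

Bond bookkeeping, the same for all five. C1-N7 forms and N9-C4 forms: two new bonds, one at each end of the three-atom unit. The reacting atoms C1, N3, N9, C4 and N7 form a ring of five atoms at the transition state. In the drawn product, `FC(F)(F)[c:4]1[n:7][cH:1][n:3][nH:9]1`, that ring holds three nitrogens and two carbons, with a hydrogen on N9 and the varying group on C4. The drawn triple bonds C1-N3 and N7-C4 end up as ring bonds.

The other three nitriles are `COC[C:4]#[N:7]` for methoxymethyl, `[N:7]#[C:4]c1ncco1` for oxazol-2-yl and `[N:7]#[C:4]C1OCCO1` for 1,3-dioxolan-2-yl. What differs sits on C4 alone. The group stands directly on one atom of the new N9-C4 bond, and N7, the atom that takes up C1, is the neighbour of C4. The small partner is identical throughout.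

Sorting by the atom that joins the group to C4 gives two groups. Three members put a saturated carbon there: methoxymethyl, with a methylene between C4 and the ether oxygen; trifluoromethyl, with three fluorines on that carbon; 1,3-dioxolan-2-yl, with that carbon between two oxygens in a ring of five atoms. Two members put a carbon of an unsaturated ring there: oxazol-2-yl, a ring of five atoms with that carbon between oxygen and nitrogen, and 3,5-difluorophenyl, a ring of six carbons with a fluorine at each of the two meta positions.

Open questions. How high is the climb in each member? Does the energy of the whole reaction move along with it? At the transition state, which of the two new bonds is the shorter one, and does the answer change with the group? What do the charges on N9 and C4 look like from member to member?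

One convention for all energies below: unless something else is named, an energy here is an electronic energy at ωB97M-V/def2-TZVP on geometries from B3LYP-D3(BJ)/def2-SVP in the gas phase, and a barrier is counted from the separated molecules. The calculation lines up the five members in rising order of the barrier in electronic energy above the separated molecules at ωB97M-V/def2-TZVP//B3LYP-D3(BJ)/def2-SVP in the gas phase: the trifluoromethyl member, 3.6 kcal/mol; the oxazol-2-yl member, 6.7 kcal/mol, and the 1,3-dioxolan-2-yl member, 7.0 kcal/mol, and the methoxymethyl member, 7.1 kcal/mol, about the same; the 3,5-difluorophenyl member, 8.5 kcal/mol. The whole series spans a range of 4.9 kcal/mol between the lowest and the highest value of the barrier in electronic energy above the separated molecules at ωB97M-V/def2-TZVP//B3LYP-D3(BJ)/def2-SVP in the gas phase in the series.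

Now the reaction energy, one member at a time. Start with a reaction energy of -86.4 kcal/mol in electronic energy between the separate, relaxed molecules of the two sides at ωB97M-V/def2-TZVP//B3LYP-D3(BJ)/def2-SVP in the gas phase for the methoxymethyl member. Beside it stands a reaction energy of -92.4 kcal/mol in electronic energy between the separate, relaxed molecules of the two sides at ωB97M-V/def2-TZVP//B3LYP-D3(BJ)/def2-SVP in the gas phase for the trifluoromethyl member. Then comes a reaction energy of -91.1 kcal/mol in electronic energy between the separate, relaxed molecules of the two sides at ωB97M-V/def2-TZVP//B3LYP-D3(BJ)/def2-SVP in the gas phase for the oxazol-2-yl member. Next is a reaction energy of -85.8 kcal/mol in electronic energy between the separate, relaxed molecules of the two sides at ωB97M-V/def2-TZVP//B3LYP-D3(BJ)/def2-SVP in the gas phase for the 3,5-difluorophenyl member. The remaining one is a reaction energy of -87.4 kcal/mol in electronic energy between the separate, relaxed molecules of the two sides at ωB97M-V/def2-TZVP//B3LYP-D3(BJ)/def2-SVP in the gas phase for the 1,3-dioxolan-2-yl member. Does the reaction energy go along with the barrier here?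

Among the five members, in every pair that differs in both, the lower barrier in electronic energy above the separated molecules at ωB97M-V/def2-TZVP//B3LYP-D3(BJ)/def2-SVP in the gas phase goes with the lower reaction energy between the separate, relaxed molecules of the two sides; in one further pair the barrier differs though the reaction energy does not.

Next, the geometry at the saddle point. For everything on charges and on how far a bond has come: the charges are IAO charges and the bond orders are of Wiberg's kind, in the IAO basis, at B3LYP-D3(BJ)/def2-SVP. To place the whole series on the path, the transition state is early in all five members. Take the new bond at C1 to begin with. In rising order of the length of C1-N7 at the transition state: the 3,5-difluorophenyl member, 2.09 Å, and the methoxymethyl member, 2.09 Å, about the same; the 1,3-dioxolan-2-yl member, 2.21 Å; the trifluoromethyl member, 2.32 Å, and the oxazol-2-yl member, 2.33 Å, about the same. Does the C1-N7 distance at the transition state go along with the barrier?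

Among the five members, in every pair that differs in both, the lower barrier in electronic energy above the separated molecules at ωB97M-V/def2-TZVP//B3LYP-D3(BJ)/def2-SVP in the gas phase goes with the longer C1-N7 distance at the transition state; in two further pairs the barrier differs though that distance does not.

Now N9-C4, the other new bond. In rising order of the length of N9-C4 at the transition state: the trifluoromethyl member, 2.13 Å, and the oxazol-2-yl member, 2.14 Å, about the same; the 1,3-dioxolan-2-yl member, 2.20 Å; the methoxymethyl member, 2.31 Å; the 3,5-difluorophenyl member, 2.35 Å. And does the N9-C4 distance go along with the barrier?

Among the five members, in every pair that differs in both, the lower barrier in electronic energy above the separated molecules at ωB97M-V/def2-TZVP//B3LYP-D3(BJ)/def2-SVP in the gas phase goes with the shorter N9-C4 distance at the transition state; in one further pair the barrier differs though that distance does not.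

Inside a single member, the two distances can stand next to each other. For the group with three fluorines, C1-N7 at the transition state of the trifluoromethyl member, 2.32 Å, is longer than N9-C4, 2.13 Å. On progress in that same structure, N9-C4 and C1-N7 are about equally far along at the transition state of the trifluoromethyl member. The oxazole-bearing structure reads C1-N7 at the transition state of the oxazol-2-yl member, 2.33 Å, is longer than N9-C4, 2.14 Å, and there N9-C4 and C1-N7 are about equally far along at the transition state of the oxazol-2-yl member. With the two ring oxygens near C4, C1-N7 at the transition state of the 1,3-dioxolan-2-yl member, 2.21 Å, and N9-C4, 2.20 Å, are about the same, and at the transition state of the 1,3-dioxolan-2-yl member, N9-C4 and C1-N7 are about equally far along. The ether-bearing structure has this pair: C1-N7 at the transition state of the methoxymethyl member, 2.09 Å, is shorter than N9-C4, 2.31 Å. The fluorinated ring of six carbons gives C1-N7 at the transition state of the 3,5-difluorophenyl member, 2.09 Å, is shorter than N9-C4, 2.35 Å.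

Last, the charges, with the members as the contrast. On N9 the optimised structures carry N9 with a charge of -0.37 e at the transition state of the trifluoromethyl member, N9 with a charge of -0.36 e at the transition state of the oxazol-2-yl member and N9 with a charge of -0.39 e at the transition state of the 1,3-dioxolan-2-yl member. The other two carry N9 with a charge of -0.42 e at the transition state of the methoxymethyl member and N9 with a charge of -0.42 e at the transition state of the 3,5-difluorophenyl member. At the partner atom of that new bond, the calculation sorts the members in rising order of the charge on C4 at the transition state: the trifluoromethyl member, 0.07 e; the 1,3-dioxolan-2-yl member, 0.10 e, and the oxazol-2-yl member, 0.11 e, about the same; the methoxymethyl member, 0.14 e, and the 3,5-difluorophenyl member, 0.15 e, about the same.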